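Take this step, `C[C@@H:6]1[O:4]C=N[CH2:9]1>>C[C-:6]=[O+:4]/C=N\[CH3:9]`, and start with the groups on its reacting atoms. By its class are meant the steps of two public data sets, computed anew, that share its pattern of bonds formed, broken and changed in order between the same elements. What sits on C6? A methyl group and H6, and its two remaining bonds run to the ring oxygen O4 and to C9. And on C9? Two hydrogens of its own, and its other neighbour is the ring nitrogen. O4 has two single bonds, one to C6 and one to a ring carbon that bears one hydrogen, and that carbon is double-bonded to the nitrogen. What is the molecule, then? Walk round the ring and you count five atoms, one oxygen, one nitrogen and three carbons: it is an oxazoline with a methyl group on the carbon next to oxygen, and that carbon, C6, is drawn as a stereocentre.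

Now, what has to happen to reach the right-hand side? Look at H6. The C6-H6 bond breaks and the C9-H6 bond forms, so this hydrogen passes from one carbon of the ring to its neighbour. Which bond holds those two carbons together? C6-C9, and it breaks in the same step, so the ring opens. What becomes of the link between C6 and O4? C6-O4 rises to a double bond. The product is an open chain: C9 is a methyl group on the nitrogen, C6 bears its methyl group and a formal negative charge, and O4 bears a formal positive charge.

Both barriers are electronic energies in the gas phase, counted from the minimum at the reactant end of the path, on geometries from B3LYP-D3(BJ)/def2-SVP. 84.8 kcal/mol at B3LYP/def2-SVP, 84.4 kcal/mol at B3LYP-D3(BJ)/def2-SVP: this step's barrier moves by -0.4 kcal/mol between the two. Its class, 223 steps computed alike, has a median of -0.3 kcal/mol for that change, with eight of ten from -0.6 kcal/mol to +0.2 kcal/mol: this step lies inside that span. A small median move, -0.3 kcal/mol: what counts on a next step of this class computed alike is the allowance, 0.5 kcal/mol around the barrier at B3LYP/def2-SVP with the median added: it held in eight of ten or more of these steps. For this step too the sum came within the allowance: 84.5 kcal/mol, 0.1 kcal/mol from its barrier at B3LYP-D3(BJ)/def2-SVP; taken as it is, the barrier at B3LYP/def2-SVP misses that at B3LYP-D3(BJ)/def2-SVP by 0.4 kcal/mol; this step is itself among the 223 steps counted.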